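Which bonds change in the step `C[Si](C)(C)O[C:9](=[CH2:5])[CH2:4][S@@:3](C)=[O:2]>>C[Si](C)(C)O[C:9]([CH2:5][O:2][S:3]C)=[CH2:4]`, and what are the molecules on its two sides?

C5-O2 has to be made and C4-S3 has to be broken. The step drawn here, read from left to right, is a [2,3]-sigmatropic rearrangement of an allylic sulfoxide or selenoxide (the Mislow-Evans type).

The reactant is a silyl enol ether and a sulfoxide in one molecule. Its sulfur, S3, is a stereocentre as drawn and carries a methyl group, the oxygen O2 through a double bond, and the methylene carbon C4. C4 is joined to C9, and C9 carries a trimethylsilyloxy group and a double bond to the methylene end C5. The product is a silyl enol ether and a sulfenate ester in one molecule. Its new bond C5-O2 joins the methylene carbon C5 to O2, and O2 carries S3 through a single bond; S3 has the methyl group as its other partner and is drawn with no stereo label. C9-C4 rises to a double bond, and C4 is the methylene end of the product. C5-C9 drops to a single bond.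

All energies are electronic energies in the gas phase; the geometries come from B3LYP-D3(BJ)/def2-SVP and stay the same at both levels; reaction energies are differences between the reactant and the product, each at its lowest located minimum. For this step the calculation gives a reaction energy of -6.9 kcal/mol at B3LYP-D3(BJ)/def2-SVP and of 3.0 kcal/mol at ωB97M-V/def2-TZVP: a shift of +9.9 kcal/mol; the two levels give the reaction energy opposite signs. Among the 139 steps counted for this class, shifts run from +2.1 kcal/mol to +10.7 kcal/mol in eight cases of ten, with a median of +8.8 kcal/mol; this step, one of those counted, lies inside that span. Given a further step of the class, add 8.8 kcal/mol to the value at B3LYP-D3(BJ)/def2-SVP, and the result estimates its reaction energy at ωB97M-V/def2-TZVP, with a margin of 6.7 kcal/mol, as far as that span reaches from the median; the margin tells how well the one level can stand in for the other in this class, not how accurate either is. On this step: -6.9 kcal/mol plus 8.8 kcal/mol gives 1.9 kcal/mol; the value computed at ωB97M-V/def2-TZVP is 3.0 kcal/mol, a gap of 1.1 kcal/mol, inside the margin.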